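`CCC[CH2:9][OH:4].FC(F)(F)[C:7](C1CC1)=[O:6]`

Start with what sits on the reacting atoms. C9 of the alcohol carries a propyl chain, the hydroxyl oxygen O4 and, among its hydrogens, H9; O4 carries H4. C7 of the ketone is double-bonded to O6 and bears a trifluoromethyl group and a cyclopropyl ring of three carbons. The reaction as drawn is `CCC[CH2:9][OH:4].FC(F)(F)[C:7](C1CC1)=[O:6]>>CCC[CH:9]=[O:4].FC(F)(F)[C@H:7](C1CC1)[OH:6]`. The step drawn here, read from left to right, is an uncatalysed transfer of two hydrogens from an alcohol to a carbonyl group.

The labels settle which bonds must change. H9 passes from C9 to C7, and H4 passes from O4 to O6. So H9-C7 and H4-O6 form, and H9-C9 and O4-H4 break. In the drawn structures C9-O4 rises to a double bond and C7-O6 drops to a single bond.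

The forecaster reasoned that the trifluoromethyl group on C7 would drain electron density from that carbon and would pull the barrier down. The forecaster inferred that a primary carbon like C9 would give up H9 less willingly than a secondary one. The forecaster thought that the reduction of so activated a ketone by a simple alcohol should run gently downhill, which should keep the transition state near the middle. The forecaster pictured both hydrogens crossing at one saddle in one stage. It judged that the motion of H9 would be the heavy event of the step. It reasoned that H9-C9 would weaken before H9-C7 gained strength.

The four bonds named above are the ones to follow along the path. Here the level is B3LYP-D3(BJ)/def2-SVP in the gas phase, energies are told in electronic energy and a barrier is measured from the complex of the two partners, save where something else is named. The charges are IAO charges and the bond orders are of Wiberg's kind, in the IAO basis.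

Where along the path does the transition state lie? 56% of the stretch of the path in which the bonds change lies before the transition state. The atoms to look at are H9 and H4. For these two, 56% into the stretch of the path in which the bonds change, the electronic energy at B3LYP-D3(BJ)/def2-SVP in the gas phase stands at 28.8 kcal/mol above the complex of the two partners; H9-C7 is 1.33 Å long (bond order 0.47), H4-O6 is 1.22 Å long (0.40), H9-C9 is 1.35 Å long (0.45), O4-H4 is 1.16 Å long (0.47). The blind forecast that the transition state would be central holds: the four forming and breaking bonds have made 51% of their change in bond order at the transition state, on average: by that measure (under 40% early, over 60% late) it is central; where it lies on the way, in per cent of the stretch, is another measure.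

How high is the climb? The climb comes out as a barrier of 32.8 kcal/mol at ωB97M-V/def2-TZVP//B3LYP-D3(BJ)/def2-SVP in the gas phase, in electronic energy, above the complex of the two partners. The path itself has a barrier of 28.8 kcal/mol at B3LYP-D3(BJ)/def2-SVP in the gas phase, in electronic energy, above the complex of the two partners. The blind forecast of 38.0 kcal/mol for the barrier in electronic energy above the complex of the two partners at B3LYP-D3(BJ)/def2-SVP in the gas phase lies 9.2 kcal/mol over the calculated value.

Do the four bonds change together or one after the other? At the transition state, H9-C7, H4-O6, H9-C9 and O4-H4 are about equally far along. Bond by bond, H9-C9 is half changed at 55% of the stretch of the path in which the bonds change, and H9-C7 is half changed at 56% of that stretch. On the sequence at H9: the blind forecast that H9-C9 would change before H9-C7 along the path stays open: the calculation does not settle it. The forecast that the path would run in one stage holds: the path has a single stage.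

Then, at H9 and H4, 95% into the stretch of the path in which the bonds change, the electronic energy at B3LYP-D3(BJ)/def2-SVP in the gas phase stands at 13.7 kcal/mol above the complex of the two partners; H9-C7 is 1.11 Å long (bond order 0.83), H4-O6 is 0.98 Å long (0.74), H9-C9 is 1.74 Å long (0.08), O4-H4 is 1.60 Å long (0.12). The point at 95% of that stretch is not the path's end: its energy stands 17.2 kcal/mol above the minimum at the product end of the path. The calculation gives a -3.5 kcal/mol reaction energy at B3LYP-D3(BJ)/def2-SVP in the gas phase, in electronic energy, between the minima at the two ends of the path.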